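`CC(C)(C)[C@@H:9]1[C:3](C)=[CH:1][O:5]1`

What does exchanging the tert-butyl group on C9 of `C[C:3]1=[CH:1][O:5][C@@H:9]1C(C)(C)C` for the difluoromethyl group of `CC1=CO[C@H]1C(F)F` do to the barrier of the ring opening that leads to `C/C(C=O)=C\C(C)(C)C` and `C/C(C=O)=C\C(F)F`?

Each reactant is a four-membered ring. A methyl group sits on C3, a hydrogen sits on C1, and the varied group sits on C9, the ring carbon joined to O5. In the opening, O5-C9 breaks, O5-C1 rises to a double bond, C3-C9 rises to a double bond and C1-C3 drops to a single bond. The varied group therefore stands directly on an atom that loses a bond.

The forecaster mistakenly pictured the group on C9 turning toward the aldehyde arm during the opening; it turns away from that arm, ending trans to the aldehyde in both drawn products. In the forecaster's picture, a large tert-butyl group would press its methyls against C1 and O5 at the transition state. The slim difluoromethyl group should make the same motion with less trouble. The forecaster reasoned that the difluoromethyl group would also ease the opening as an acceptor on the carbon whose bond to oxygen breaks, a premise that is probably mistaken, since an inductive acceptor there tends to hinder such a cleavage. The forecaster expected the difluoromethyl member to have the lower barrier, by a clear gap.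

For the energies, the level is ωB97M-V/def2-TZVP//B3LYP-D3(BJ)/def2-SVP in the gas phase and the energies are given in electronic energy, unless something else is named; a barrier is counted from the reactant at its lowest located minimum. The blind forecast that the difluoromethyl member would have the lower barrier does not hold: the barrier in electronic energy above the reactant at its lowest located minimum at ωB97M-V/def2-TZVP//B3LYP-D3(BJ)/def2-SVP in the gas phase for the difluoromethyl member, 33.3 kcal/mol, is higher than that for the tert-butyl member, 28.6 kcal/mol. As for the size, the blind forecast of 4.0 kcal/mol for the gap by which the difluoromethyl member would lie below the other, both barriers taken in electronic energy above the reactant at its lowest located minimum at ωB97M-V/def2-TZVP//B3LYP-D3(BJ)/def2-SVP in the gas phase, came out 8.7 kcal/mol too large. For the exchange of the group on C9, the barrier in electronic energy above the reactant at its lowest located minimum at ωB97M-V/def2-TZVP//B3LYP-D3(BJ)/def2-SVP in the gas phase of the difluoromethyl member lies 4.7 kcal/mol above that of the tert-butyl member.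

Now the two transition states. Charges are IAO charges and bond orders are Wiberg bond orders in the IAO basis, at B3LYP-D3(BJ)/def2-SVP. The group stands on C9. The next bond to ask about is O5-C9. The share of its change in bond order that O5-C9 has made at the transition state of the difluoromethyl member, 43%, is smaller than that at the transition state of the tert-butyl member, 50%. Along the path as a whole, the transition state is central in both members.

The two ends of that breaking bond come next. At the oxygen end, the charge on O5 at the transition state of the difluoromethyl member, -0.41 e, is more positive than that at the transition state of the tert-butyl member, -0.45 e. At the carbon end, the charge on C9 at the transition state of the difluoromethyl member, 0.04 e, is more negative than that at the transition state of the tert-butyl member, 0.10 e.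

The step ends at the open-chain products of the two members. The reaction energy in electronic energy between the separate, relaxed molecules of the two sides at ωB97M-V/def2-TZVP//B3LYP-D3(BJ)/def2-SVP in the gas phase for the tert-butyl member, -18.1 kcal/mol, is higher than that for the difluoromethyl member, -22.8 kcal/mol.

Finally, for the method that supplied the geometries, the barrier in electronic energy above the reactant at its lowest located minimum at B3LYP-D3(BJ)/def2-SVP in the gas phase for the tert-butyl member, 25.6 kcal/mol, is lower than that for the difluoromethyl member, 29.8 kcal/mol.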